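Two molecules meet here, the diazo compound `C[Si](C)(C)[CH:8]=[N+:5]=[N-:7]` and the alkyne `c1coc([C:2]#[CH:6])n1`. In the diazo compound, C8 bears one hydrogen and a trimethylsilyl group. It is joined to N5, which is joined in turn to the terminal N7, and the formal charges sit on these two nitrogens, plus on N5 and minus on N7. In the alkyne, the triple bond runs between C2 and C6. C6 carries only a hydrogen, while C2 carries an oxazolyl ring, attached through the ring carbon that lies between the ring oxygen and the ring nitrogen.

The two ends of the diazo unit, C8 and N7, must each find one alkyne carbon, and this can happen in two ways. One way is drawn as `C[Si](C)(C)[CH:8]=[N+:5]=[N-:7].c1coc([C:2]#[CH:6])n1>>C[Si](C)(C)[C@@H:8]1[N:5]=[N:7][C:2](c2ncco2)=[CH:6]1`. Here C8-C6 forms and N7-C2 forms, and the product is `C[Si](C)(C)[C@H]1C=C(c2ncco2)N=N1`, with the oxazolyl-bearing carbon bonded to nitrogen. This is the substituted carbon at nitrogen path. The other way is drawn as `C[Si](C)(C)[CH:8]=[N+:5]=[N-:7].c1coc([C:2]#[CH:6])n1>>C[Si](C)(C)[C@@H:8]1[N:5]=[N:7][CH:6]=[C:2]1c1ncco1`. Here C8-C2 forms and N7-C6 forms, and the product is `C[Si](C)(C)[C@@H:8]1[N:5]=[N:7][CH:6]=[C:2]1c1ncco1`, with the oxazolyl-bearing carbon bonded to C8. This is the substituted carbon at carbon path. Each product holds a ring of five atoms: C8, N5, N7 and the two alkyne carbons. In each ring, a double bond joins N5 to N7 and another joins C2 to C6.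

From the structures the forecaster reasoned that C8 would be the nucleophilic end of the diazo unit. It reasoned that the oxazolyl ring would draw electron density from the triple bond and leave C6 as the site that C8 should attack. The forecaster expected that N7 would close onto C2, next to the ring. The forecaster thought that the large trimethylsilyl group should also keep C8 away from C2, the alkyne carbon that already bears a substituent. The forecaster argued that these two influences would reinforce each other and that the barriers would stand clearly apart. The forecaster expected that the path forming C8-C6 and N7-C2 would have the lower barrier.

Here the level is ωB97M-V/def2-TZVP//B3LYP-D3(BJ)/def2-SVP in the gas phase, energies are told in electronic energy and a barrier is measured from the separated molecules, save where something else is named. As to the order of the two paths, the blind forecast that the substituted carbon at nitrogen path would have the lower barrier does not hold: the barrier in electronic energy above the separated molecules at ωB97M-V/def2-TZVP//B3LYP-D3(BJ)/def2-SVP in the gas phase on the substituted carbon at carbon path, 13.2 kcal/mol, is lower than that on the substituted carbon at nitrogen path, 14.8 kcal/mol. The blind forecast of 3.5 kcal/mol for the gap by which the substituted carbon at nitrogen path would lie below the other, both barriers taken in electronic energy above the separated molecules at ωB97M-V/def2-TZVP//B3LYP-D3(BJ)/def2-SVP in the gas phase, came out 5.1 kcal/mol too large.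

What do the two transition states look like? The reacting atoms form a ring of five atoms on each path. By bond order is meant the Wiberg bond order in the IAO basis, at B3LYP-D3(BJ)/def2-SVP.

One saddle point shows C8-C6 at 2.12 Å and N7-C2 at 2.48 Å at the transition state of the substituted carbon at nitrogen path. C8-C6 has covered 34% of the way to its product bond order, and N7-C2 has covered 17% of the way to its product bond order. At the transition state of the substituted carbon at nitrogen path, N7-C2 is less advanced than C8-C6.

The rival saddle point shows C8-C2 at 2.28 Å and N7-C6 at 2.21 Å at the transition state of the substituted carbon at carbon path. C8-C2 has covered 27% of the way to its product bond order, and N7-C6 has covered 24% of the way to its product bond order.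

Where do these two structures stand along their paths? The transition state is early in both paths.

What, then, is the verdict between the two orientations? The substituted carbon at carbon path is favoured over the substituted carbon at nitrogen path, of the paths computed. In the calculation, the barrier in electronic energy above the separated molecules at ωB97M-V/def2-TZVP//B3LYP-D3(BJ)/def2-SVP in the gas phase of the substituted carbon at nitrogen path lies 1.6 kcal/mol above that of the substituted carbon at carbon path.

What of the finished rings at the far end of each path? For these two products, the reaction energy in electronic energy between the separate, relaxed molecules of the two sides at ωB97M-V/def2-TZVP//B3LYP-D3(BJ)/def2-SVP in the gas phase on the substituted carbon at nitrogen path, -61.0 kcal/mol, is higher than that on the substituted carbon at carbon path, -62.7 kcal/mol.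

One further pair of barriers stands beside those already given: the barrier in electronic energy above the separated molecules at B3LYP-D3(BJ)/def2-SVP in the gas phase on the substituted carbon at nitrogen path, 10.2 kcal/mol, is higher than that on the substituted carbon at carbon path, 9.1 kcal/mol.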